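Let us start with what the forecaster could see: the two structures, the bonds that change, the level and the medium, and nothing of the calculation's numbers. So we put the same thing on the board and look at it for a while.

The reaction as drawn is `CC(=O)[CH:6]=[N+:3]=[N-:1].C[C:8]#[C:4]C(F)(F)F>>CC(=O)[C@H:6]1[N:3]=[N:1][C:4](C(F)(F)F)=[C:8]1C`.

As drawn, from left to right, this step is a 1,3-dipolar cycloaddition of a diazo compound to an alkyne.

Partner A is `CC(=O)[CH:6]=[N+:3]=[N-:1]`, which bears N1, N3 and C6, and partner B is `C[C:8]#[C:4]C(F)(F)F`, which bears C4 and C8.

Let us read the drawing slowly. C6 carries the acetyl group and a hydrogen, and it is joined to N3, which is joined to the terminal N1. C4 bears the trifluoromethyl group, and C8 bears the methyl group. Two bonds form, C6-C8 and N1-C4. In the product, the atoms C6, N3, N1, C4 and C8 close a ring of five atoms. There C6-N3 is drawn as a single bond, while N3-N1 and C8-C4 are each drawn as a double bond.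

Now let us follow the forecaster's reasoning from that drawing, one step at a time. The forecaster reasoned that the acetyl group on C6 would draw electron density from the dipole and make it a weaker nucleophile. It reasoned that the trifluoromethyl group on C4 would polarize the alkyne and make C8 the more electrophilic carbon. The forecaster concluded that the two partners would be deactivated toward each other, and that this balance would fix the height of the barrier. The forecaster reasoned that the diazo carbon would push toward the polarized alkyne carbon. It expected C6-C8 to be the shorter forming bond at the transition state, and it expected N1-C4 to stay the longer one. The forecaster judged that neither bond would be near its final length, and it concluded that the transition state would be central.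

With that on the board, we open the calculation and agree on our terms: the setting, unless another is named: electronic energy, ωB97M-V/def2-TZVP//B3LYP-D3(BJ)/def2-SVP, the gas phase, with a barrier measured from the separated molecules.

We begin with the frontier orbitals of the two molecules. On one side of the board we write the HOMO of partner A at -6.9 eV at B3LYP-D3(BJ)/def2-SVP and the LUMO of partner A at -2.2 eV at B3LYP-D3(BJ)/def2-SVP. On the other side go the HOMO of partner B at -8.2 eV at B3LYP-D3(BJ)/def2-SVP and the LUMO of partner B at 0.1 eV at B3LYP-D3(BJ)/def2-SVP. Pairing them across the board, the gap from the HOMO of partner A to the LUMO of partner B at B3LYP-D3(BJ)/def2-SVP, 6.9 eV, is larger than the gap from the HOMO of partner B to the LUMO of partner A at B3LYP-D3(BJ)/def2-SVP, 6.0 eV.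

Next we ask how the path runs. The path has a single stage, and its saddle point has a single imaginary frequency of 431i cm-1.

How high is that saddle point? On the geometries optimised at B3LYP-D3(BJ)/def2-SVP, the saddle point's and those of the minima on both sides, the barrier in electronic energy above the separated molecules in the gas phase comes to 13.0 kcal/mol at B3LYP-D3(BJ)/def2-SVP, 12.3 kcal/mol at PBE0-D3(BJ)/def2-SVP, 15.1 kcal/mol at PBE0-D3(BJ)/def2-TZVP, 17.1 kcal/mol at ωB97X-D/6-311+G(d,p) and 16.5 kcal/mol at ωB97M-V/def2-TZVP. The blind forecast of 17.0 kcal/mol for the barrier in electronic energy above the separated molecules at ωB97M-V/def2-TZVP//B3LYP-D3(BJ)/def2-SVP in the gas phase came out 0.5 kcal/mol too high, which counts as a hit.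

For the whole step, the calculation has a reaction energy of -50.0 kcal/mol in electronic energy between the separate, relaxed molecules of the two sides at ωB97M-V/def2-TZVP//B3LYP-D3(BJ)/def2-SVP in the gas phase.

Let us go back to the saddle point and take its geometry one contact at a time. The optimised structure has a C6-C8 distance of 2.27 Å at the transition state. The forecast of 2.25 Å for C6-C8 came out 0.02 Å too short, which counts as a hit.

Now the other new contact, with an N1-C4 distance of 2.21 Å. The forecast of 2.50 Å for N1-C4 came out 0.29 Å too long. The forecast that C6-C8 would be the shorter forming bond does not hold: N1-C4 is slightly shorter.

For scale, we write down a C6-C8 distance of 1.50 Å at the product end of the path and an N1-C4 distance of 1.42 Å.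

What does the motion across the barrier look like? C6-C8 makes up 62% of the stretching of the two forming bonds in the imaginary mode, and N1-C4 makes up 38% of the stretching of the two forming bonds in the imaginary mode.

To follow the bonding itself we need one convention: charges are IAO charges and bond orders are Wiberg bond orders in the IAO basis, at B3LYP-D3(BJ)/def2-SVP. With that in hand, the bond order of C6-C8 at the transition state, 0.30, and that of N1-C4, 0.29, are about the same. In the framework of the partners, the calculation has a bond order of 1.26 for C6-N3 at the transition state, a bond order of 2.43 for C8-C4 and a bond order of 2.30 for N3-N1.

How far have the new bonds come? C6-C8 has covered 29% of the way to its product bond order, and N1-C4 has covered 26% of the way to its product bond order. On average the two forming bonds stand at 28% of their change in bond order. The blind forecast that the transition state would be central does not hold: the saddle point is early.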